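On seeing the structures the forecaster thought of a reactive dipole with a soft sulfur end meeting an alkene with a methylthio group. The step as drawn: `N#CC[C:3]#[N+:7][S-:8].CS[CH:4]=[CH2:5]>>CS[C@H:4]1[C:3](CC#N)=[N:7][S:8][CH2:5]1`. As drawn, from left to right, this step is a 1,3-dipolar cycloaddition of a nitrile sulfide to an alkene. Partner A is `N#CC[C:3]#[N+:7][S-:8]`, which bears C3, N7 and S8, and partner B is `[CH2:5]=[CH:4]SC`, which bears C4 and C5.

Reading the drawing before anything else: the dipole carries a positive nitrogen and a negative sulfur, with N7 between C3 and S8. C3 bears the cyanomethyl group. On the alkene, C4 bears the methylthio group and C5 is the bare methylene end. C3-C4 and S8-C5 are the two bonds that form, C3-N7 drops from a triple to a double bond, and C4-C5 drops to a single bond. The product is a five-membered ring holding one sulfur and one nitrogen, with the cyanomethyl group still attached to it.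

Now the reasoning from the structures alone. The forecaster reasoned that the methylthio group raised the alkene's filled orbital and made C5 the nucleophilic end. It thought the soft sulfur end of the dipole was the sensible match for that carbon, but on polarity this was a mistake, since the sulfur of a nitrile sulfide is its nucleophilic end. The forecaster thought the cyanomethyl group would slightly help the dipole act as the acceptor. The forecaster expected this supposedly good polarity match to lower the barrier somewhat. For the distances, the forecaster argued that sulfur bonds were long by nature. It reasoned that the dipole carbon was the harder, more directional end, so C3-C4 should be the tighter contact at the transition state and S8-C5 the looser one. Forming two sigma bonds in a stabilised ring should be exothermic, and the forecaster concluded that the transition state would sit early.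

Now the calculation. For these notes, energies are given in electronic energy at ωB97M-V/def2-TZVP//B3LYP-D3(BJ)/def2-SVP in the gas phase, unless something else is named, and a barrier is counted from the complex of the two partners. Likewise, the charges are IAO charges and the bond orders are of Wiberg's kind, in the IAO basis, at B3LYP-D3(BJ)/def2-SVP.

The saddle point has a single imaginary frequency of 375i cm-1, and the path has a single stage. The optimised structure has C3-C4 measuring 2.26 Å at the transition state. The forecast of 2.20 Å for C3-C4 was 0.06 Å too short, which counts as a hit. Next comes S8-C5 measuring 2.72 Å. The forecast of 2.60 Å for S8-C5 was 0.12 Å too short, which counts as a hit. For scale, the finished ring has C3-C4 measuring 1.52 Å at the product end of the path and S8-C5 measuring 1.85 Å.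

How far have the bonds come at the saddle? The calculation has a C3-C4 bond order of 0.28 at the transition state and an S8-C5 bond order of 0.28, and beside them a C3-N7 bond order of 2.18 and a C4-C5 bond order of 1.62. The two forming bonds have made 28% of their change in bond order on average, with a synchronicity of 1.00 at the transition state. On where the saddle sits along the path, the blind forecast that the transition state would be early holds: this is an early transition state. The motion across the saddle is worth noting too: of the stretching of the two forming bonds in the imaginary mode, C3-C4 makes up 77%, and of the stretching of the two forming bonds in the imaginary mode, S8-C5 makes up 23%.

Then the cost of reshaping the two molecules. The electronic distortion energy of partner A at B3LYP-D3(BJ)/def2-SVP in the gas phase, 14.5 kcal/mol, is larger than that of partner B, 6.9 kcal/mol. Against that stands an electronic interaction energy of -19.2 kcal/mol between the two distorted partners at the transition state at B3LYP-D3(BJ)/def2-SVP in the gas phase.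

On the frontier orbitals, the gap from the HOMO of partner B to the LUMO of partner A at B3LYP-D3(BJ)/def2-SVP, 4.7 eV, is smaller than the gap from the HOMO of partner A to the LUMO of partner B at B3LYP-D3(BJ)/def2-SVP, 6.6 eV. The charges come next: on S8 the calculation has a charge of -0.10 e on S8 at the reactant end of the path, then a charge of 0.04 e on S8 at the transition state. The partners themselves carry a net charge of -0.01 e on partner A at the transition state and a net charge of 0.01 e on partner B at the transition state.

For the step as a whole the calculation ends with a reaction energy in electronic energy between the minima at the two ends of the path at ωB97M-V/def2-TZVP//B3LYP-D3(BJ)/def2-SVP in the gas phase that comes to -48.7 kcal/mol.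

Two barrier figures remain. One is a barrier of 2.1 kcal/mol in electronic energy above the separated molecules at B3LYP-D3(BJ)/def2-SVP in the gas phase. The other is a barrier of 15.4 kcal/mol in electronic energy above the complex of the two partners at ωB97M-V/def2-TZVP//B3LYP-D3(BJ)/def2-SVP in the gas phase. The blind forecast of 12.0 kcal/mol for the barrier in electronic energy above the complex of the two partners at ωB97M-V/def2-TZVP//B3LYP-D3(BJ)/def2-SVP in the gas phase was 3.4 kcal/mol too low.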